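Question: in `[N-:2]=[N+:5]=[O:8].COC(=O)CN1C(=O)[CH:1]=[CH:3]C1=O>>COC(=O)CN1C(=O)[C@@H:1]2[O:8][N:5]=[N:2][C@@H:3]2C1=O`, which bonds change between the labelled atoms, how large is the correction to the barrier of this step, and what margin does a further reaction of the class need?

The bonds change in a ring of five reacting atoms at the saddle point: O8, N5, N2, C3 and C1.

As drawn, from left to right, this step is a 1,3-dipolar cycloaddition of nitrous oxide to an alkene.

Nitrous oxide, `[N-:2]=[N+:5]=[O:8]`, is an open chain of three atoms with N5 in the middle and with N2 and O8 at its ends. As drawn, N5 is joined to each end by a double bond. N5 bears a formal positive charge, N2 bears a formal negative charge, and O8 bears none.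

The alkene, `COC(=O)CN1C(=O)[CH:1]=[CH:3]C1=O`, is a maleimide: a five-membered ring of one nitrogen, two carbonyl carbons, C1 and C3. A double bond joins C1 and C3, and each of these two atoms bears one hydrogen and one carbonyl carbon of the ring. As drawn, C1 and C3 bear the same groups. The ring nitrogen carries a methylene group, and this methylene group carries a methyl ester.

The two ends of nitrous oxide differ, and each finds its own alkene carbon in the drawn product. O8-C1 forms, and N2-C3 forms in the same step. These are the two bonds that form, and as drawn none breaks. C1-C3 drops to a single bond, and O8-N5 drops to a single bond. N2-N5 is drawn double on both sides of the arrow.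

The product, `COC(=O)CN1C(=O)[C@H:3]2[N:2]=[N:5][O:8][C@H:1]2C1=O`, holds a new ring through C1, O8, N5, N2 and C3, which shares C1-C3 with the imide ring. It carries no formal charge, and C1 and C3 are stereocentres as drawn, each with its hydrogen.

Both barriers count from the separated molecules, at B3LYP-D3(BJ)/def2-SVP, with geometries and harmonic frequencies of that level, as ideal gases at 298.15 K and 1 atm each; in this class two molecules meet at the saddle point. A Gibbs free energy of activation adds to the electronic barrier the changes in zero-point energy, thermal enthalpy and, times minus the temperature, entropy. A correction of +12.3 kcal/mol leads from 23.7 kcal/mol in electronic energy to 36.0 kcal/mol in free energy. The entropy term alone comes to +12.3 kcal/mol: at the saddle point two molecules move as one unit, and free motion has turned into vibration. Four in five of 76 counted reactions of the class show a correction from +11.7 kcal/mol to +12.3 kcal/mol, median +12.0 kcal/mol; here it lies at the upper end of that range. What to try on a further reaction of the class: add 12.0 kcal/mol, allow a margin of 0.3 kcal/mol; at least four cases in five stayed inside that. This reaction's own sum, 35.7 kcal/mol, misses the computed 36.0 kcal/mol by 0.3 kcal/mol: inside the margin.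

How often such an estimate holds was counted on some computed cases of the class; for further cases it may hold less often.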